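Read from the structures as drawn, this pair is a narrow case: one nitrone position varied, one alkene partner held fixed. Acrylamide, `[CH2:2]=[CH:5]C(N)=O`, meets either `[CH2:7]=[N+:3]([O-:6])CC(=O)OC`, the (methoxycarbonyl)methyl member, or `[CH2:7]=[N+:3]([O-:6])CC`, the ethyl member. The nitrone carbon C7 bears only hydrogens and is doubly bonded to N3, which also carries the oxygen O6. Two bonds form: C7-C2 at the terminal alkene carbon, and O6-C5 at the carbon that bears the amide group. C7-N3 and C2-C5 each drop to a single bond, and a five-membered ring closes. The varied group sits on N3, which forms no new bond itself but stands next to both C7 and O6, the two atoms that do. In both members a methylene carbon is attached to N3; beyond it lies a methyl group in one case and the ester group in the other.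

The forecaster pictured the nitrone as the electron-rich partner toward an electron-poor alkene. It reasoned that anything draining electron density from the nitrone would slow the step. The forecaster reasoned that the ester group would withdraw electrons from N3 through the methylene and make C7 a weaker nucleophile toward C2. An ethyl group should donate weakly and leave the nitrone a little richer. The forecaster concluded that the ethyl member would have the lower barrier, by a gap set by the inductive effect alone.

Energies are given in electronic energy at ωB97M-V/def2-TZVP//B3LYP-D3(BJ)/def2-SVP in the gas phase, unless something else is named, and a barrier is counted from the separated molecules. The members are compared by their exo transition states, and the endo ones are left out. The blind forecast that the ethyl member would have the lower barrier does not hold: the barrier in electronic energy above the separated molecules at ωB97M-V/def2-TZVP//B3LYP-D3(BJ)/def2-SVP in the gas phase for the ethyl member, 7.4 kcal/mol, is higher than that for the (methoxycarbonyl)methyl member, 5.8 kcal/mol. As for the size of the gap, the blind forecast of 1.4 kcal/mol for the gap by which the ethyl member would lie below the other, both barriers taken in electronic energy above the separated molecules at ωB97M-V/def2-TZVP//B3LYP-D3(BJ)/def2-SVP in the gas phase, came out 3.0 kcal/mol too large. Taken from one member to the other, the barrier in electronic energy above the separated molecules at ωB97M-V/def2-TZVP//B3LYP-D3(BJ)/def2-SVP in the gas phase of the (methoxycarbonyl)methyl member lies 1.6 kcal/mol below that of the ethyl member.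

What do the two transition states look like? The bonds to ask about are C7-C2 and O6-C5, each with one end on an atom next to N3. By bond order is meant the Wiberg bond order in the IAO basis, by charge the IAO charge, at B3LYP-D3(BJ)/def2-SVP. For these bonds and the four atoms at their ends, the two members are about the same in the C7-C2 distance, the O6-C5 distance, the charge on C7, the charge on O6, the charge on C2 and the charge on C5, all at the transition state. Of the two forming bonds, at the transition state of the ethyl member, O6-C5 is less advanced than C7-C2. The transition state is early in both members.

The step ends at `COC(=O)CN1CC[C@@H](C(N)=O)O1` and `CCN1CC[C@H](C(N)=O)O1`. For these two ring products, the reaction energy in electronic energy between the separate, relaxed molecules of the two sides at ωB97M-V/def2-TZVP//B3LYP-D3(BJ)/def2-SVP in the gas phase for the ethyl member, -37.3 kcal/mol, is higher than that for the (methoxycarbonyl)methyl member, -41.2 kcal/mol. One comparison of the two barriers remains, and here the barrier in electronic energy above the separated molecules at B3LYP-D3(BJ)/def2-SVP in the gas phase for the ethyl member, 1.9 kcal/mol, is higher than that for the (methoxycarbonyl)methyl member, -0.2 kcal/mol.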